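Notes to self on the azirine-to-ketene step. What the forecaster could see: the two drawn structures, the list of bonds that change, and the method that was going to be used. What it could not see: any energy, any length, any bond order.

The structures first. The reactant is `C[O:7][C:5](=[O:8])[C:9]1(C)N=[C:3]1C`, the product `C[O:7]/[C:3](C)=N/[C:9](C)=[C:5]=[O:8]`. In the reactant a three-membered ring holds C9, the nitrogen and C3. C9 carries a methyl group and the ester carbon C5; C3 carries a methyl group and is doubly bonded to the nitrogen. O7 is the methoxy oxygen on C5 and O8 is the carbonyl oxygen. In the product the ring is gone. C3-C9 breaks, C5-O7 breaks and C3-O7 forms, so the methoxy group ends up on C3. C5-C9 rises to a double bond, which leaves a ketene end at C9, C5 and O8. The nitrogen still links C3 and C9. The reacting atoms O7, C5, C9 and C3 close a ring of four atoms at the transition state.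

Now the forecast, retold briefly. The forecaster reasoned that the small ring would make stretching C3-C9 cheap. It expected that bond to be stretched a good way by the time the saddle point is reached. The forecaster pictured electrons moving from C9 toward C5 as the ring bond lengthens, and it thought that this push would expel O7 toward C3. It expected the new C3-O7 bond to be only partly made at the top. For the height, the forecaster argued that a four-centre shift would suffer from poor overlap and that a forming ketene should cost energy as well. With one bond partly cut and the other partly made, it guessed a saddle point in the middle of the path.

On to the optimised geometries, starting with the ring bond. The reactant minimum has a C3-C9 distance of 1.46 Å at the reactant end of the path, and the saddle point has a C3-C9 distance of 1.49 Å at the transition state. For this ring bond, the forecast of 2.05 Å for C3-C9 is 0.56 Å longer than the calculated value.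

Next the bond that the methoxy oxygen makes. At the saddle point I find a C3-O7 distance of 1.59 Å, against a C3-O7 distance of 1.36 Å at the product end of the path. The blind forecast of 1.95 Å for C3-O7 at the transition state is 0.36 Å longer than the calculated value.

The third bond is the one O7 leaves. It goes from a C5-O7 distance of 1.35 Å at the reactant end of the path to a C5-O7 distance of 2.05 Å at the transition state.

How far has each bond come? A convention before that: by bond order is meant the Wiberg bond order in the IAO basis, by charge the IAO charge, at B3LYP-D3(BJ)/def2-SVP. Bond by bond, C5-O7 stands at 76% of its change in bond order at the transition state, C3-O7 stands at 62% of its change in bond order, and C3-C9 stands at 11% of its change in bond order. Side by side, the bond order of C5-O7 at the transition state, 0.27, is smaller than that of C3-C9, 0.84. As for the sequence, along the path C3-O7 changes before C3-C9, and along the path C5-O7 changes before C3-C9. On the overall form, the path runs in two stages through a single transition state, with no minimum between them. The spread among the bonds shows up as a synchronicity of 0.61 at the transition state. Averaged, the three forming and breaking bonds have made 49% of their change in bond order on average at the transition state. Where that puts the saddle point on the path: the blind forecast that the transition state would be central holds: the saddle point is central.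

Charges on the two atoms that form the new bond, reactant beside saddle point. The carbon goes from C3 with a charge of 0.19 e at the reactant end of the path to C3 with a charge of 0.31 e at the transition state. The oxygen goes from O7 with a charge of -0.34 e at the reactant end of the path to O7 with a charge of -0.41 e at the transition state.

Last, the energies. Convention for these: what follows is electronic energy at ωB97M-V/def2-TZVP on geometries from B3LYP-D3(BJ)/def2-SVP in the gas phase wherever nothing else is named, with each barrier counted from the minimum at the reactant end of the path. Between the two ends the calculation gives a 6.9 kcal/mol reaction energy in electronic energy between the minima at the two ends of the path at ωB97M-V/def2-TZVP//B3LYP-D3(BJ)/def2-SVP in the gas phase. The climb to the four-membered saddle point comes out as a barrier of 60.7 kcal/mol in electronic energy above the minimum at the reactant end of the path at ωB97M-V/def2-TZVP//B3LYP-D3(BJ)/def2-SVP in the gas phase. Set against that number, the blind forecast of 34.0 kcal/mol for the barrier in electronic energy above the minimum at the reactant end of the path at ωB97M-V/def2-TZVP//B3LYP-D3(BJ)/def2-SVP in the gas phase lies 26.7 kcal/mol under the calculated value.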